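What could the forecaster see? The structures, the level, the medium and the bonds that change; of the calculation it saw no number. The step as drawn is `O=C[C:3]1=[CH:4][C@H:2](c2ccccc2)[N:6]=[N:5][CH2:8]1>>O=C[C:3](/[CH:4]=[CH:2]/c1ccccc1)=[CH2:8].[N:6]#[N:5]`. The step drawn here, read from left to right, is a retro-Diels-Alder loss of dinitrogen from a 3,6-dihydropyridazine to a diene.

The reactant is a six-membered ring with two adjacent nitrogens joined by a double bond. C2 carries the phenyl group, C3 carries the formyl group, and C8 is a methylene end. C2-N6 and C8-N5 break, C2-C4 and C3-C8 rise to double bonds, C4-C3 drops to a single bond, and N5-N6 rises to a triple bond. What has to be known is how long the two breaking bonds are at the transition state, how far along that point lies, and what barrier leads up to it.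

The forecaster reasoned that the release of a very stable diatomic and the formation of a conjugated diene would make the step strongly downhill, and that the transition state should therefore be early. The forecaster expected C2-N6 to be the longer breaking bond at the transition state, since the phenyl group on C2 should stabilise radical or cationic character there. The forecaster reasoned that conjugation of the new C3-C8 double bond with the carbonyl would help only once that bond had formed, so C8-N5 should trail. The forecaster judged that a conjugation-stabilised transition state, the phenyl group's assistance and the strong pull of the step would set the height of the barrier.

What does the calculation hold for the path itself? The path has a single stage, and its saddle point has a single imaginary frequency of 367i cm-1. What does that motion stretch? C2-N6 makes up 79% of the stretching of the two breaking bonds in the imaginary mode, and C8-N5 makes up 21% of the stretching of the two breaking bonds in the imaginary mode.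

Now each bond in turn, beginning with the one at the phenyl-bearing carbon. The optimised structures have a C2-N6 distance of 1.54 Å at the reactant end of the path and then a C2-N6 distance of 1.91 Å at the transition state. The forecast of 2.20 Å for C2-N6 came out 0.29 Å too long.

And the bond at the methylene end? Here the calculation has a C8-N5 distance of 1.51 Å at the reactant end of the path and then a C8-N5 distance of 1.62 Å at the transition state. The forecast of 2.05 Å for C8-N5 came out 0.43 Å too long.

Lengths alone leave open how far each bond has travelled, and for that question bond orders are needed. Charges are IAO charges and bond orders are Wiberg bond orders in the IAO basis, at B3LYP-D3(BJ)/def2-SVP. The saddle point carries a C2-N6 bond order of 0.54 at the transition state and a C8-N5 bond order of 0.77. What of the bonds that tighten? The same structure has an N5-N6 bond order of 2.28, a C2-C4 bond order of 1.25 and a C3-C8 bond order of 1.13. Measured against the whole change, C2-N6 has made 40% of its change in bond order, and C8-N5 has made 18% of its change in bond order. On average the two breaking bonds stand at 29% of their change in bond order. The blind forecast that the transition state would be early holds: the transition state is early.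

That leaves the energies, and they need a stated convention. The level is B3LYP-D3(BJ)/def2-TZVP//B3LYP-D3(BJ)/def2-SVP in the gas phase and the energies are given in electronic energy, unless something else is named; a barrier is counted from the minimum at the reactant end of the path. What separates the two ends of the step? Across it comes a -43.0 kcal/mol reaction energy in electronic energy between the minima at the two ends of the path at B3LYP-D3(BJ)/def2-TZVP//B3LYP-D3(BJ)/def2-SVP in the gas phase. How high is the barrier, and how much of the answer hangs on the method? On the geometries optimised at B3LYP-D3(BJ)/def2-SVP, the saddle point's and those of the minima on both sides, the barrier in electronic energy above the minimum at the reactant end of the path in the gas phase comes to 3.6 kcal/mol at B3LYP-D3(BJ)/def2-SVP, 2.9 kcal/mol at B3LYP/6-31G(d), 6.4 kcal/mol at M06-2X/def2-TZVP, 7.8 kcal/mol at ωB97X-D/6-311+G(d,p) and 2.4 kcal/mol at B3LYP-D3(BJ)/def2-TZVP. The blind forecast of 24.0 kcal/mol for the barrier in electronic energy above the minimum at the reactant end of the path at B3LYP-D3(BJ)/def2-TZVP//B3LYP-D3(BJ)/def2-SVP in the gas phase came out 21.6 kcal/mol too high.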